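What could the forecaster see, and what not? It saw the structures and the bonds that change, and it saw no number of the calculation. The reaction as drawn is `C1(C[C@@H](c2ccccc2)[NH+:7]([C@:5](Oc2ccccc2)([O-:8])OC(C)(C)C)[C@H](c2ccccc2)C1)=NNC(c1ccc(cc1)C)=O.[nH:1]1[c:4](cccc1)=[O:3]>>c1ccc([C@@H]2CC(C[C@H]([N:7]2[C@@:5]([OH:8])(Oc2ccccc2)OC(C)(C)C)c2ccccc2)=NNC(c2ccc(C)cc2)=O)cc1.c1[n:1][c:4](ccc1)[OH:3]`.

The change drawn is a proton relay via 2-pyridone which converts a zwitterionic tetrahedral adduct into the neutral form.

What do the drawn structures hold? In the substrate, N7 carries H7 and a formal positive charge, and O8 on C5 carries a formal negative charge. C5 is bonded to N7, to O8 and to two further oxygens. In the pyridone, N1 carries H1 and C4 carries O3. Two bonds form, O8-H1 and H7-O3, and two break, N7-H7 and N1-H1. In the products N7 is a neutral nitrogen, O8 is a hydroxyl oxygen carrying the former H1, and O3 carries the former H7 on the ring, whose N1 has lost its hydrogen.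

What cost should the forecaster have put on this step? The forecaster thought the charge-separated substrate a very high-energy species in the gas phase. It reasoned that the alkoxide oxygen was strongly basic and the ammonium proton strongly acidic. Neutralising the adjacent charges should release a lot of energy, so the transition state should be early. The heavy atoms should need little reorganisation. The main cost should lie in the geometry of the ring-like array and in the pyridone's loss of amide character.

Where should H1 stand at the transition state? The forecaster expected the two transfers to be asynchronous. It reasoned that the alkoxide was the most basic site and that the pyridone's N1-H1 was quite acidic. H1 should therefore move towards O8 ahead of H7. It should lie past the midpoint between N1 and O8. N1-H1 should be considerably stretched, and O8-H1 should be fairly short.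

How high is the barrier in the calculation? The source of energies and geometries is OrbMol v2, which is a neural network potential. The scale is gas-phase electronic energy, from the reactant-side minimum; at the reactant end the molecules lie together as one complex. This step has a barrier that comes to 6.0 kcal/mol. The blind forecast of 3.0 kcal/mol for the barrier lay 3.0 kcal/mol too low. One arrangement and conformer of the partners was followed, and a lower one may exist.

What of H7, between N7 and O3? The reactants have N7-H7 of length 1.04 Å at the reactant end, and the saddle point has N7-H7 measuring 1.11 Å at the transition state. On the other side of this hydrogen, the products have H7-O3 of length 1.00 Å at the end of the path, and the saddle point has H7-O3 measuring 1.47 Å at the saddle point.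

How do these two bonds look by order? Bond orders are of Wiberg's kind, from GFN2-xTB. On that scale the transition state has an N7-H7 bond order of 0.68 at the saddle point and an H7-O3 bond order of 0.20. Two bonds between heavy atoms carry computed orders as well, and there the saddle point shows a C5-O8 bond order of 1.12 and an O3-C4 bond order of 1.39.

Now H1, taken from the side of O8. The optimised transition state has an O8-H1 bond order of 0.51. In length, the products have O8-H1 at 1.00 Å at the path's end, and the saddle point has O8-H1 at 1.15 Å at the saddle. The forecast of 1.17 Å for O8-H1 proved 0.02 Å too long.

The remaining bond is N1-H1, and the saddle point gives it an N1-H1 bond order of 0.35. In length, the reactants have N1-H1 at 1.04 Å at the path's start, and the saddle point has N1-H1 measuring 1.37 Å at the saddle point. The guess of 1.35 Å for N1-H1 ended up 0.02 Å too short. The potential imitates ωB97M-V/def2-TZVPD. To match DFT on similar steps, the energy of the saddle point was lowered by three tenths of a kcal/mol. The electronic energies hold no zero-point energy, while a hydrogen moves in this step.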